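How high is the barrier of this step, and how does that number depend on the kind of energy and on the level of theory? In the alkene `[CH2:1]=[CH:8]C`, C8 carries a methyl group and C1 is a bare methylene end of the double bond. In the peracid `COc1ccc([C:3](=[O:4])[O:6][OH:10])cc1`, O10 carries H10 and is bonded to O6. O6 sits on the carbonyl carbon C3, which also bears a benzene ring with a methoxy group in the para position. The step as drawn is `C[CH:8]=[CH2:1].COc1ccc([C:3](=[O:4])[O:6][OH:10])cc1>>C[C@H:8]1[CH2:1][O:10]1.COc1ccc([C:3]([OH:4])=[O:6])cc1`.

The step drawn here, read from left to right, is an epoxidation of an alkene by a peracid (the Prilezhaev reaction).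

C1-O10, C8-O10 and H10-O4 form, while O10-H10 and O10-O6 break. C1-C8 drops to a single bond, C3-O4 drops to a single bond and O6-C3 rises to a double bond.

The forecaster reasoned that the barrier would be set mainly by the stretching of the weak O10-O6 bond and by the electrophilic character of O10. It reasoned that the methyl group would lower the barrier slightly by donating electron density to the double bond. It expected the methoxy group to raise the barrier slightly by making O10 less electrophilic, and it judged that the two effects would roughly offset. The forecaster expected a strongly exothermic step. It reasoned that two strong carbon-oxygen bonds and a carboxylic acid would replace a weak oxygen-oxygen bond and a carbon-carbon pi bond. It expected the new three-membered ring to take back only part of that gain.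

Now the calculation. The level is ωB97M-V/def2-TZVP//B3LYP-D3(BJ)/def2-SVP in the gas phase, the energies are given in electronic energy and a barrier is counted from the separated molecules, unless something else is named. The saddle point comes out with a 23.4 kcal/mol barrier at ωB97M-V/def2-TZVP//B3LYP-D3(BJ)/def2-SVP in the gas phase, in electronic energy, above the separated molecules. The blind forecast of 15.0 kcal/mol for the barrier in electronic energy above the separated molecules at ωB97M-V/def2-TZVP//B3LYP-D3(BJ)/def2-SVP in the gas phase came out 8.4 kcal/mol too low.

Zero-point energy is the vibrational energy that a molecule keeps even at absolute zero. With this term included, the calculation arrives at a 23.3 kcal/mol barrier at ωB97M-V/def2-TZVP//B3LYP-D3(BJ)/def2-SVP in the gas phase, in electronic energy with zero-point energy, above the separated molecules. Enthalpy comes next, with a 23.2 kcal/mol barrier at ωB97M-V/def2-TZVP//B3LYP-D3(BJ)/def2-SVP in the gas phase, in enthalpy, above the separated molecules. The step to free energy brings a 34.2 kcal/mol barrier at ωB97M-V/def2-TZVP//B3LYP-D3(BJ)/def2-SVP in the gas phase, in free energy (harmonic, 1 atm), above the separated molecules. The treatment of low modes gives a 35.5 kcal/mol barrier at ωB97M-V/def2-TZVP//B3LYP-D3(BJ)/def2-SVP in the gas phase, in free energy (low modes after Grimme, 1 atm), above the separated molecules. A change of standard state gives a 32.3 kcal/mol barrier at ωB97M-V/def2-TZVP//B3LYP-D3(BJ)/def2-SVP in the gas phase, in free energy (harmonic, 1 M), above the separated molecules. Both treatments at once yield a 33.6 kcal/mol barrier at ωB97M-V/def2-TZVP//B3LYP-D3(BJ)/def2-SVP in the gas phase, in free energy (low modes after Grimme, 1 M), above the separated molecules.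

Turning to the level of theory, one set of structures, the saddle point and the minima on both sides as optimised at B3LYP-D3(BJ)/def2-SVP, gives a barrier in electronic energy above the separated molecules in the gas phase of 13.2 kcal/mol at B3LYP-D3(BJ)/def2-SVP, 14.7 kcal/mol at B3LYP/6-31G(d), 14.2 kcal/mol at B3LYP-D3(BJ)/def2-TZVP, 17.3 kcal/mol at PBE0-D3(BJ)/def2-TZVP and 23.4 kcal/mol at ωB97M-V/def2-TZVP. Set against the level of the geometries, in electronic energy in the gas phase, the change from B3LYP-D3(BJ)/def2-SVP to B3LYP/6-31G(d)//B3LYP-D3(BJ)/def2-SVP raises the barrier, counted from the separated molecules, by 1.5 kcal/mol. In electronic energy in the gas phase, the change from B3LYP-D3(BJ)/def2-SVP to B3LYP-D3(BJ)/def2-TZVP//B3LYP-D3(BJ)/def2-SVP moves the barrier, counted from the separated molecules, by 1.0 kcal/mol: the two values count as about the same. In electronic energy in the gas phase, the change from B3LYP-D3(BJ)/def2-SVP to PBE0-D3(BJ)/def2-TZVP//B3LYP-D3(BJ)/def2-SVP raises the barrier, counted from the separated molecules, by 4.1 kcal/mol.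

The step ends with a reaction energy of -50.2 kcal/mol at ωB97M-V/def2-TZVP//B3LYP-D3(BJ)/def2-SVP in the gas phase, in electronic energy, between the separate, relaxed molecules of the two sides. The blind forecast of -50.0 kcal/mol for the reaction energy in electronic energy between the separate, relaxed molecules of the two sides at ωB97M-V/def2-TZVP//B3LYP-D3(BJ)/def2-SVP in the gas phase came out 0.2 kcal/mol too high, which counts as a hit. The path has a reaction energy of -58.0 kcal/mol at ωB97M-V/def2-TZVP//B3LYP-D3(BJ)/def2-SVP in the gas phase, in electronic energy, between the minima at the two ends of the path. The same path also has a reaction energy of -58.6 kcal/mol at B3LYP-D3(BJ)/def2-SVP in the gas phase, in electronic energy, between the minima at the two ends of the path.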